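`C[N+:7]([C-:3](Cl)[CH:1]=[CH2:8])=[CH2:9]>>C[N:7]1[C:3](Cl)=[CH:1][CH2:8][CH2:9]1`

`C[N+:7]([C-:3](c1ccccc1F)[CH:1]=[CH2:8])=[CH2:9]>>C[N:7]1[C:3](c2ccccc2F)=[CH:1][CH2:8][CH2:9]1`

Read from left to right, both reactions drawn here are of one class: each is a 1,5-electrocyclisation of a C-vinyl azomethine ylide.

Both the chloro member and the 2-fluorophenyl member keep the same chain of C9, N7, C3, C1 and C8, and the same methyl group on N7. Each reactant is an open-chain molecule with formal charges on two neighbouring atoms: N7 bears the positive charge and is doubly bonded to the methylene end C9, while C3 bears the negative charge and is singly bonded to N7. C3 also carries a vinyl group, in which C1 is doubly bonded to the methylene end C8. In both reactions C9-C8 forms, and no bond breaks. N7-C9 drops to a single bond, C1-C8 drops to a single bond, and C3-C1 rises to a double bond. The one group that is changed stands on C3, which is neither end of the new bond: C3 lies next to C1 and N7, and these two are joined to C8 and C9 respectively. In the chloro member that group is a chlorine atom bound directly to C3; in the 2-fluorophenyl member it is a benzene ring bound through one ring carbon, with fluorine on the neighbouring ring carbon. Each product is a neutral five-membered ring of N7, C3, C1, C8 and C9 that keeps the changed group on C3.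

Either member's barrier starts from the reactant at its lowest located minimum; two barriers that lie 1.0 kcal/mol or less apart count as too close to call; the barriers are given in electronic energy, all of them at B3LYP-D3(BJ)/def2-SVP; the geometries come from the gas phase for both media.

For the chloro member the barrier in the gas phase is 12.1 kcal/mol, for the 2-fluorophenyl member it is 12.0 kcal/mol: the two lie 0.1 kcal/mol apart, too close to call.

The chloro member comes to a barrier of 13.7 kcal/mol in a conductor-like polarizable continuum model of acetonitrile, the 2-fluorophenyl member to one of 11.8 kcal/mol, a gap of 1.9 kcal/mol with the 2-fluorophenyl member as the lower.

From the gas phase to the conductor-like model of acetonitrile the chloro member's barrier moves by +1.6 kcal/mol and the 2-fluorophenyl member's by -0.2 kcal/mol; the 2-fluorophenyl member's barrier less the chloro member's makes a gap of -0.1 kcal/mol before the change and of -1.9 kcal/mol after, a move of 1.8 kcal/mol.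

For the 123 pairs counted in this class, which 79 reactions make up, a single barrier moves by a median of 0.3 kcal/mol, the gap of a pair by a median of 0.2 kcal/mol, signs left aside; eight of ten gaps stay within 1.0 kcal/mol; among the 61 pairs with a called gap in the gas phase the order is the same in the conductor-like model of acetonitrile for 44, the other way round for none and too close to call for 17; this pair is one of those counted.

Where a further pair of the class comes in, what the gap is in the gas phase serves as the estimate in the conductor-like model of acetonitrile, and eight of ten stay within 1.0 kcal/mol of that; against a gap's 0.2 kcal/mol, a barrier's own median move is 0.3 kcal/mol: more, but not twice as much; what is counted is what the change of medium does to a pair's gap, not the error of the continuum model.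

This pair's own move of the gap, 1.8 kcal/mol, lies beyond the 1.0 kcal/mol that covers eight cases of ten; too close to call in the gas phase, the pair's order is called in the conductor-like model of acetonitrile: the 2-fluorophenyl member has the lower barrier.

How often such an estimate holds was counted on some computed cases of the class; for further cases it may hold less often.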